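Start with what sits on the reacting atoms. In `COC(=O)[C:5](C#N)=[N+:3]=[N-:6]` the diazo carbon C5 carries a methyl ester group and a cyano group, and it is joined through N3 to the terminal nitrogen N6. In `FC(F)(F)[C:7]#[CH:1]` the inner alkyne carbon C7 bears a trifluoromethyl group, while C1 has only a hydrogen. The product `COC(=O)[C@:5]1(C#N)[N:3]=[N:6][C:7](C(F)(F)F)=[CH:1]1` is a ring of five atoms. To get there, C5-C1 forms and N6-C7 forms, and C5 ends up with four carbon or nitrogen neighbours.

The forecaster reasoned that the ester and cyano groups pull electron density from the diazo unit and should make it a poor donor. It reasoned that the trifluoromethyl group would do the same to the alkyne. With no good donor on either side, the forecaster expected a climb above that of a simple diazo compound with a plain alkyne. For the overall energy, the forecaster argued that trading a triple bond and the diazo unit for two new single bonds and a ring should release a good deal of energy. It thought that the saturated ring carbon and the stabilised starting diazo compound would trim that release.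

Before any number, the convention: barriers are counted from the separated molecules; unless something else is named they are given in electronic energy, in the gas phase, at ωB97M-V/def2-TZVP//B3LYP-D3(BJ)/def2-SVP. For this saddle point the calculation finds a barrier in electronic energy above the separated molecules at ωB97M-V/def2-TZVP//B3LYP-D3(BJ)/def2-SVP in the gas phase that comes to 19.3 kcal/mol. On the height of the climb, the blind forecast of 19.0 kcal/mol for the barrier in electronic energy above the separated molecules at ωB97M-V/def2-TZVP//B3LYP-D3(BJ)/def2-SVP in the gas phase was 0.3 kcal/mol too low, which counts as a hit. The blind forecast of -38.0 kcal/mol for the reaction energy in electronic energy between the separate, relaxed molecules of the two sides at ωB97M-V/def2-TZVP//B3LYP-D3(BJ)/def2-SVP in the gas phase was 5.1 kcal/mol too high.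

That first figure is one of several correct ways to quote the same saddle point. Adding the vibrational ground level comes next: going from electronic energy to electronic energy with zero-point energy at B3LYP-D3(BJ)/def2-SVP in the gas phase moves the barrier, counted from the separated molecules, by 0.5 kcal/mol, which counts as about the same. The enthalpy of activation is the difference in heat content between the saddle point and the starting molecules, meaning electronic energy plus zero-point and thermal terms. For this pair, going from electronic energy to enthalpy at B3LYP-D3(BJ)/def2-SVP in the gas phase moves the barrier, counted from the separated molecules, by 0.3 kcal/mol, which counts as about the same. The free energy is another matter: going from electronic energy to free energy (harmonic, 1 atm) at B3LYP-D3(BJ)/def2-SVP in the gas phase raises the barrier, counted from the separated molecules, by 12.1 kcal/mol. With the softest vibrations handled after Grimme, the same structure has a barrier in free energy (low modes after Grimme, 1 atm) above the separated molecules at ωB97M-V/def2-TZVP//B3LYP-D3(BJ)/def2-SVP in the gas phase that comes to 32.8 kcal/mol. Changing the standard state as well leaves a barrier in free energy (low modes after Grimme, 1 M) above the separated molecules at ωB97M-V/def2-TZVP//B3LYP-D3(BJ)/def2-SVP in the gas phase that comes to 30.9 kcal/mol.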